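`C[C:10](=[O:3])[CH:1]=[C:7]=[O:4].CCOC[CH:5]=[O:6]`

Two bonds have to be made, O3-C5 and C7-O6, and four drawn bond orders have to change, in the reaction `C[C:10](=[O:3])[CH:1]=[C:7]=[O:4].CCOC[CH:5]=[O:6]>>CCOC[C@H:5]1[O:3][C:10](C)=[CH:1][C:7](=[O:4])[O:6]1`. As drawn, from left to right, this step is a [4+2] cycloaddition of an alpha-oxoketene with a carbonyl compound to a 1,3-dioxin-4-one. The ketene component is `C[C:10](=[O:3])[CH:1]=[C:7]=[O:4]`. Its methyl group stands on C10, which carries O3 as a ketone oxygen. C10 is joined by a single bond to C1, the one carbon of this chain that bears a hydrogen. C1 is doubly bonded to C7, and C7 is doubly bonded to O4, so C7 carries two double bonds and no further substituent. The other molecule, `CCOC[CH:5]=[O:6]`, is an aldehyde: C5 is doubly bonded to O6 and carries one hydrogen and an ethoxymethyl group. The ether oxygen of that group is outside the list of reacting atoms. O3 becomes bonded to the aldehyde carbon in the new bond O3-C5, and O6 becomes bonded to the ketene carbon in the new bond C7-O6. O3-C10 drops to a single bond, and C5-O6 drops to a single bond as well. C1-C7 also drops to a single bond, while C10-C1 rises to a double bond. O4 is doubly bonded to C7 in both drawn structures. The product holds a new six-membered ring of O3, C5, O6, C7, C1 and C10. C5 now bears both ring oxygens, its hydrogen and the ethoxymethyl group, and is a stereocentre. C7 now bears O4 and O6 as an ester group, and C10 bears the methyl group and the ring oxygen O3.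

Both barriers are electronic energies in the gas phase, counted from the complex of the two partners, on geometries from B3LYP-D3(BJ)/def2-SVP. From the separated molecules this step's barrier at B3LYP-D3(BJ)/def2-SVP reads -2.3 kcal/mol: the minus sign means that the saddle point lies below them; they first bind to a complex 8.8 kcal/mol below them, and from that complex the barriers here are counted. The depth of the complex is no sharp number here: in a double-zeta basis close partners borrow each other's basis functions, and that lowers both the complex and the transition state by a few kcal/mol against the separated molecules. This step's barrier is 6.5 kcal/mol at B3LYP-D3(BJ)/def2-SVP and 10.4 kcal/mol at ωB97M-V/def2-TZVP: it moves by +3.9 kcal/mol. Eight of ten of the 248 steps of its class computed alike show a move between +2.1 kcal/mol and +3.8 kcal/mol, with a median of +3.2 kcal/mol: this step lies over the upper end of that span. For a next step of this class computed alike: add the class's median to the barrier at B3LYP-D3(BJ)/def2-SVP and allow for 1.1 kcal/mol: in eight of ten or more of these steps the sum lay that near the barrier at ωB97M-V/def2-TZVP. For this step the sum is 9.7 kcal/mol and the barrier at ωB97M-V/def2-TZVP 10.4 kcal/mol: 0.7 kcal/mol apart, within the allowance; that allowance is the span's longer side: a step can lie beyond the nearer end of the span and within the allowance; taken as it is, the barrier at B3LYP-D3(BJ)/def2-SVP misses that at ωB97M-V/def2-TZVP by 3.9 kcal/mol; this step is itself among the 248 steps counted.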